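`C[N+:2](C)([CH2:6][CH3:4])[CH-:3][c:7]1ncco1`

Student: Which bonds change when this ammonium ylide comes apart, and what does each reacting atom bear afterwards?

Tutor: Read the groups off the drawing: N2 carries a formal positive charge and bears two methyl groups, an ethyl group whose methylene carbon is C6 and whose methyl carbon is C4, and C3, which carries a formal negative charge, one hydrogen and the ring carbon C7: `C[N+:2](C)([CH2:6][CH3:4])[CH-:3][c:7]1ncco1>>[CH2:4]=[CH2:6].C[N:2](C)[CH2:3][c:7]1ncco1`.

As drawn, from left to right, this step is an alpha',beta elimination of a free ammonium ylide over five centres, the ylide carbon taking the beta hydrogen, giving an alkene and a tertiary amine.

The ring on C3 is an oxazole: five atoms, among them one nitrogen and one oxygen. C7 is the ring carbon that stands between these two. The ylide carbon is C3, and the beta hydrogen is H4, one of the three hydrogens on C4.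

H4-C4 breaks and H4-C3 forms. C6-N2 breaks as well, and C4-C6 rises to a double bond. The new alkene has two hydrogens on each of C4 and C6. In the new amine, N2 is neutral and bears the two methyl groups and C3, while C3 is a neutral methylene carbon bearing the former H4, its original hydrogen and C7.

Both barriers count from the reactant at its lowest located minimum, at B3LYP-D3(BJ)/def2-SVP in the gas phase, with geometries and harmonic frequencies of that level; in this class one molecule passes through the saddle point. The zero-point energy is the vibrational energy left at absolute zero; the saddle point's share less the starting point's is added to the electronic barrier. This step's correction, -4.2 kcal/mol, is the barrier with zero-point energy, 12.4 kcal/mol, less the electronic barrier, 16.6 kcal/mol. 35 of this class's steps give a median correction of -3.2 kcal/mol; their middle four fifths span -4.0 kcal/mol to -1.6 kcal/mol; the step told here lies under that range. The class's lesson for a further step: electronic barrier less 3.2 kcal/mol for the barrier with zero-point energy; a margin of 1.6 kcal/mol covered at least four in five counted steps. The rule's answer for this step is 13.4 kcal/mol, the calculated barrier 12.4 kcal/mol; they part by 1.0 kcal/mol: inside the margin; the margin is the greater distance from the median to an end of the range, so a step past the end nearer the median may still fall inside it. B3LYP-D3(BJ)/def2-SVP puts this step's electronic barrier too low: on the same geometries ωB97M-V/def2-TZVP gives 26.2 kcal/mol.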